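Question: in the step `C1CC1[NH2+:4][BH3-:5].[CH2:1]=[O:9]>>C1CC1[NH:4][BH2:5].[CH3:1][OH:9]`, which bonds change, how far has each come at the transition state, and how high does the path climb?

Start with the groups at the reacting atoms. N4 bears the cyclopropyl ring, H4 and B5, and it carries the formal positive charge. B5 bears H5 and two other hydrogens, and it carries the formal negative charge. The carbonyl carbon C1 bears two hydrogens and is double-bonded to O9, with no other group beside it. As drawn, from left to right, this step is a transfer of two hydrogens from an amine borane to a carbonyl group. Partner A is `[BH3-:5][NH2+:4]C1CC1`, which bears H5, N4, B5 and H4, and partner B is `[CH2:1]=[O:9]`, which bears C1 and O9. Two bonds form, H5-C1 and H4-O9, and two break, B5-H5 and H4-N4. C1-O9 drops to a single bond.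

From the structures alone, one would expect H5 to move as a hydride to C1 while H4 moves as a proton to O9. The forecaster thought the hydridic boron and the unshielded carbonyl carbon would make the hydride transfer the driving component. It reasoned that the proton should move to O9 only once negative charge had built up there. The forecaster concluded that H5-C1 would be further along than H4-N4 at the transition state. The forecaster expected H4-N4 to be only modestly stretched at that point, with the proton still on nitrogen. For the barrier, it reasoned that a moderate electronic cost would be joined by an entropic penalty for bringing two molecules together.

The optimised transition state has 1.41 Å for H4-O9 and 1.40 Å for H5-C1 and 1.12 Å for H4-N4 and 1.36 Å for B5-H5 at the transition state. Concerning the carbon-hydrogen distance, the forecast of 1.40 Å for H5-C1 is exactly the calculated value and counts as a hit. The forecast of 1.15 Å for H4-N4 is 0.03 Å longer than the calculated value and counts as a hit. The two bonds that break start from an H4-N4 distance of 1.03 Å at the reactant end of the path and a B5-H5 distance of 1.23 Å. The two bonds that form end at an H4-O9 distance of 0.97 Å at the product end of the path and an H5-C1 distance of 1.11 Å.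

The charges are IAO charges and the bond orders are of Wiberg's kind, in the IAO basis, at B3LYP-D3(BJ)/def2-SVP. How far has each bond come on that measure? H5-C1 stands at 44% of its change in bond order at the transition state, while H4-N4 stands at 24% of its change in bond order. The blind forecast that H5-C1 would be further along than H4-N4 at the transition state holds: H5-C1 is further along than H4-N4 at the transition state. For the remaining pair, B5-H5 stands at 46% of its change in bond order at the transition state, and H4-O9 stands at 25% of its change in bond order. Along the path H4-O9 and H4-N4 change together. The four forming and breaking bonds have made 35% of their change in bond order on average at the transition state, and the saddle point is early. Along the path the bonds change in one stage, with a synchronicity of 0.80 at the transition state. Of the bonds that remain, the transition state has a C1-O9 bond order of 1.42 at the transition state and a B5-N4 bond order of 0.89.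

Which partner gives electrons? Partner A has given up 0.28 e of charge at the transition state, and partner B has taken up 0.28 e of charge at the transition state. The gap from the HOMO of partner A to the LUMO of partner B at B3LYP-D3(BJ)/def2-SVP, 6.0 eV, is smaller than the gap from the HOMO of partner B to the LUMO of partner A at B3LYP-D3(BJ)/def2-SVP, 8.0 eV.

Now the energies. Energies are given in free energy (harmonic, 1 M) at ωB97M-V/def2-TZVP//B3LYP-D3(BJ)/def2-SVP in the gas phase, unless something else is named, and a barrier is counted from the separated molecules. What does it cost to bend each partner into shape? The electronic distortion energy of partner A at B3LYP-D3(BJ)/def2-SVP in the gas phase, 17.2 kcal/mol, is larger than that of partner B, 11.5 kcal/mol. Against that cost stands an electronic interaction energy of -34.2 kcal/mol between the two distorted partners at the transition state at B3LYP-D3(BJ)/def2-SVP in the gas phase.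

How high is the barrier? The calculation gives a barrier in free energy (harmonic, 1 M) above the separated molecules at ωB97M-V/def2-TZVP//B3LYP-D3(BJ)/def2-SVP in the gas phase that comes to 10.7 kcal/mol. The blind forecast of 26.0 kcal/mol for the barrier in free energy (harmonic, 1 M) above the separated molecules at ωB97M-V/def2-TZVP//B3LYP-D3(BJ)/def2-SVP in the gas phase lies 15.3 kcal/mol over the calculated value. Where does the step end? It closes with a reaction energy in free energy (harmonic, 1 M) between the separate, relaxed molecules of the two sides at ωB97M-V/def2-TZVP//B3LYP-D3(BJ)/def2-SVP in the gas phase that comes to -26.3 kcal/mol.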